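In `C[N+:2](=[CH2:4])[N-:9]C(=O)C(F)(F)F.CO[C:7](C)=[CH2:3]>>CO[C@@:7]1(C)[CH2:4][N:2](C)[N:9](C(=O)C(F)(F)F)[CH2:3]1`, the new bonds are C4-C7 and N9-C3, while C4-N2 drops to a single bond and C7-C3 drops to a single bond. As drawn, from left to right, this step is a 1,3-dipolar cycloaddition of an azomethine imine to an alkene.

Two molecules stand on the left. The first is built on a chain of three atoms: C4, N2 and N9. C4 is a methylene end, double-bonded to N2. N2 carries a methyl group and the formal positive charge. N9 carries the formal negative charge and a trifluoroacetyl group, a carbonyl whose carbon bears the trifluoromethyl group. The second molecule is a small alkene. C3 is its methylene end, and C7, the other alkene carbon, carries a methoxy group and a methyl group.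

The pairing of the ends needs a careful read. C7, with its two substituents, takes C4 as its new partner. C3, with hydrogens alone beyond the alkene, takes N9, the nitrogen with the acyl group on it.

The right side is one neutral molecule, a five-membered ring of three carbons and two nitrogens, the nitrogens bonded to each other. Neither nitrogen has a formal charge there. C7 now has four different groups on it, namely the methoxy group, the methyl group and the two ring methylenes, C3 and C4, and the product is drawn with one configuration at this centre.

A reaction energy is the difference between the separate, relaxed molecules of the two sides; all energies are electronic energies in the gas phase; both levels are run on one set of geometries, from B3LYP-D3(BJ)/def2-SVP. This step's reaction energy is -38.2 kcal/mol at B3LYP-D3(BJ)/def2-SVP and -39.6 kcal/mol at ωB97M-V/def2-TZVP; that is a shift of -1.4 kcal/mol. Within the class, over 238 counted steps, the median shift is -1.9 kcal/mol and eight of ten fall between -2.9 kcal/mol and -0.7 kcal/mol; among those counted, this step lies inside that span. Given a further step of the class, the class's rule gives that step's reaction energy at ωB97M-V/def2-TZVP as the one at B3LYP-D3(BJ)/def2-SVP less 1.9 kcal/mol, usually to within 1.2 kcal/mol, as far as that span reaches from the median; the margin tells how well the one level can stand in for the other in this class, not how accurate either is. For this step the rule yields -38.2 kcal/mol less 1.9 kcal/mol, that is -40.1 kcal/mol, where ωB97M-V/def2-TZVP gives -39.6 kcal/mol, a gap of 0.5 kcal/mol, inside the margin.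

How often such an estimate holds was counted on some computed cases of the class; for further cases it may hold less often.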